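In `Clc1ccc([C:2]2=[CH:3][CH2:8][S:6][CH:1]=[CH:9]2)cc1>>Clc1ccc(/[C:2]([CH:3]=[CH2:8])=[CH:9]/[CH:1]=[S:6])cc1`, the reactant ring holds six atoms: the sulfur S6, the saturated carbon C8 and the four unsaturated carbons C3, C2, C9 and C1. S6 is bonded to C8 and to C1. C8 carries two hydrogens and is bonded to C3. The one substituent on the ring is a chlorophenyl group on C2. The ring double bonds are C2-C3 and C9-C1, and the single bond C2-C9 joins them.

As drawn, from left to right, this step is a six-electron ring opening of a 2H-thiopyran, in which the bond from sulfur to the saturated ring carbon breaks, to an open-chain thiocarbonyl compound with a cis middle double bond.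

S6-C8 breaks. S6-C1 rises to a double bond, C8-C3 rises to a double bond and C2-C9 rises to a double bond; C3-C2 drops to a single bond and C9-C1 drops to a single bond. The open chain runs from C8 through C3, C2, C9 and C1 to S6, and the chlorophenyl group stays on C2.

How high is the climb, and where does the path end? From the structures alone, one would expect a pericyclic process that needs no charge separation or radical character. The forecaster reasoned that the carbon-sulfur single bond would have to stretch considerably while the new pi bonds were only partly formed. It expected the long, soft bonds of sulfur to lower the cost of that stretch. It argued that the aryl group should lend some stabilisation to the developing diene character at C2 and C9. The forecaster reasoned that the open form would give up a sigma bond for a weak carbon-sulfur pi bond. It expected extended conjugation to count in favour of the open form. The forecaster concluded that the open form should lie clearly above the ring, so the step should be uphill.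

The setting, unless another is named: electronic energy, ωB97M-V/def2-TZVP//B3LYP-D3(BJ)/def2-SVP, the gas phase, with a barrier measured from the reactant at its lowest located minimum. The calculation finds a barrier that comes to 32.8 kcal/mol in electronic energy above the reactant at its lowest located minimum at ωB97M-V/def2-TZVP//B3LYP-D3(BJ)/def2-SVP in the gas phase. The blind forecast of 33.0 kcal/mol for the barrier in electronic energy above the reactant at its lowest located minimum at ωB97M-V/def2-TZVP//B3LYP-D3(BJ)/def2-SVP in the gas phase was 0.2 kcal/mol too high, which counts as a hit.

Zero-point energy enters next, with a barrier that comes to 31.5 kcal/mol in electronic energy with zero-point energy above the reactant at its lowest located minimum at ωB97M-V/def2-TZVP//B3LYP-D3(BJ)/def2-SVP in the gas phase. Enthalpy gives a barrier that comes to 31.5 kcal/mol in enthalpy above the reactant at its lowest located minimum at ωB97M-V/def2-TZVP//B3LYP-D3(BJ)/def2-SVP in the gas phase. Free energy gives a barrier that comes to 31.3 kcal/mol in free energy (harmonic, 1 atm) above the reactant at its lowest located minimum at ωB97M-V/def2-TZVP//B3LYP-D3(BJ)/def2-SVP in the gas phase. Seen from the level of the geometries, the barrier, counted from the reactant at its lowest located minimum, falls by 1.5 kcal/mol when free energy (harmonic, 1 atm) takes the place of electronic energy at B3LYP-D3(BJ)/def2-SVP in the gas phase. The treatment of the low modes comes next, with a barrier that comes to 31.3 kcal/mol in free energy (low modes after Grimme, 1 atm) above the reactant at its lowest located minimum at ωB97M-V/def2-TZVP//B3LYP-D3(BJ)/def2-SVP in the gas phase. The standard state of a free energy for a dissolved species is the reference concentration at which that species is taken to be present. On that footing the harmonic treatment yields a barrier that comes to 31.3 kcal/mol in free energy (harmonic, 1 M) above the reactant at its lowest located minimum at ωB97M-V/def2-TZVP//B3LYP-D3(BJ)/def2-SVP in the gas phase. The treatment of the low modes then yields a barrier that comes to 31.3 kcal/mol in free energy (low modes after Grimme, 1 M) above the reactant at its lowest located minimum at ωB97M-V/def2-TZVP//B3LYP-D3(BJ)/def2-SVP in the gas phase.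

Now the methods: level after level on the same structures (the saddle point and the minima on both sides, from B3LYP-D3(BJ)/def2-SVP), the barrier in electronic energy above the reactant at its lowest located minimum in the gas phase reads 24.7 kcal/mol at B3LYP-D3(BJ)/def2-SVP, 31.1 kcal/mol at M06-2X/6-31G(d), 30.7 kcal/mol at ωB97X-D/6-311+G(d,p) and 32.8 kcal/mol at ωB97M-V/def2-TZVP. Put as a shift, in electronic energy in the gas phase, the change from B3LYP-D3(BJ)/def2-SVP to M06-2X/6-31G(d)//B3LYP-D3(BJ)/def2-SVP raises the barrier, counted from the reactant at its lowest located minimum, by 6.4 kcal/mol. Likewise, in electronic energy in the gas phase, the change from B3LYP-D3(BJ)/def2-SVP to ωB97X-D/6-311+G(d,p)//B3LYP-D3(BJ)/def2-SVP raises the barrier, counted from the reactant at its lowest located minimum, by 6.0 kcal/mol.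

The path closes with a reaction energy of 21.8 kcal/mol in electronic energy between the minima at the two ends of the path at B3LYP-D3(BJ)/def2-SVP in the gas phase. It also carries a reaction energy of 28.1 kcal/mol in electronic energy between the minima at the two ends of the path at ωB97M-V/def2-TZVP//B3LYP-D3(BJ)/def2-SVP in the gas phase. The step further shows a reaction energy of 19.7 kcal/mol in electronic energy between the reactant and the product, each at its lowest located minimum at ωB97M-V/def2-TZVP//B3LYP-D3(BJ)/def2-SVP in the gas phase. The blind forecast of 14.0 kcal/mol for the reaction energy in electronic energy between the reactant and the product, each at its lowest located minimum at ωB97M-V/def2-TZVP//B3LYP-D3(BJ)/def2-SVP in the gas phase was 5.7 kcal/mol too low.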